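The forecaster had the drawn structures, the list of bonds that change, and the question put to it. It had no geometry, no energy and no bond order from any calculation.

What do the structures show? The reaction is `Clc1ccccc1[C:4]#[N+:3][O-:1].COC(=O)[C:9]#[C:2]C(F)(F)F>>COC(=O)[c:9]1[c:4](-c2ccccc2Cl)[n:3][o:1][c:2]1C(F)(F)F`, and partner A is `[O-:1][N+:3]#[C:4]c1ccccc1Cl`, which bears O1, N3 and C4, and partner B is `COC(=O)[C:9]#[C:2]C(F)(F)F`, which bears C2 and C9. In partner A the chain of O1, N3 and C4 hangs on a benzene ring that bears a chlorine next to the point of attachment. In partner B the triple bond C9-C2 carries the ester group on C9 and the trifluoromethyl group on C2. C4-C9 forms and O1-C2 forms, so a ring of five atoms closes in the product `COC(=O)c1c(-c2ccccc2Cl)noc1C(F)(F)F`.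

How did the forecast arrive at its two lengths? The forecaster reasoned that both new bonds would develop in one transition state but not to the same degree. It thought of C4 as the softer end of partner A and mistook it for the more nucleophilic end, which in a nitrile oxide is the oxygen. The forecaster expected C4 to engage C9, where conjugation with the ester group should polarise the triple bond, but it had this polarisation backwards: the conjugation makes C2, not C9, electrophilic. The oxygen was expected to reach for C2 more slowly, since the forecaster judged that carbon to be depleted inductively but, mistakenly, to be poorly conjugated; C2 is in fact conjugated with the ester through the triple bond. On the forecaster's premises, the carbon-carbon contact should therefore be the shorter of the two at the saddle point.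

How did it arrive at the barrier and at the position of the saddle point? The forecaster reasoned that partner A would be a reactive species and that two withdrawing groups should make partner B a willing counterpart. The chlorine was thought to be remote from the reacting atoms, and the forecaster expected only a mild effect from it. The forecaster assumed that the complex of the two partners would already hold some stabilisation. With long forming bonds and a triple bond that should be only slightly bent, the forecaster pictured an early transition state.

Now the calculated geometry, beginning with the carbon-carbon contact. The optimised saddle point has C4-C9 at 2.27 Å at the transition state, against C4-C9 at 1.44 Å at the product end of the path. On this distance, the blind forecast of 2.20 Å for C4-C9 at the transition state came out 0.07 Å too short, which counts as a hit.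

What of the oxygen end? The same structure shows O1-C2 at 2.13 Å, and the ring ends with O1-C2 at 1.33 Å at the product end of the path. The blind forecast of 2.45 Å for O1-C2 at the transition state came out 0.32 Å too long. The guess that the carbon-carbon contact would be the shorter of the two did not hold.

How far have the bonds come? For what comes next, bond orders are Wiberg bond orders in the IAO basis and charges are IAO charges, at B3LYP-D3(BJ)/def2-SVP. By this measure the bond order of C4-C9 at the transition state, 0.23, and that of O1-C2, 0.26, are about the same. Within the old framework the saddle point keeps C9-C2 with a bond order of 2.47 at the transition state and C4-N3 with a bond order of 2.12. Expressed as progress, on average the two forming bonds stand at 20% of their change in bond order. As to where the saddle point lies, the blind forecast that the transition state would be early holds: the saddle point is early.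

Does charge pass between the partners? In the calculation partner A has given up 0.11 e of charge at the transition state.

What does it cost to bring each partner into its shape at the saddle point? Here an energy is needed, and energies are given in electronic energy at ωB97M-V/def2-TZVP//B3LYP-D3(BJ)/def2-SVP in the gas phase, unless something else is named, and a barrier is counted from the complex of the two partners. For the two partners, the electronic distortion energy of partner A at B3LYP-D3(BJ)/def2-SVP in the gas phase, 17.3 kcal/mol, is larger than that of partner B, 6.9 kcal/mol. Against these costs stands an electronic interaction energy of -20.7 kcal/mol between the two distorted partners at the transition state at B3LYP-D3(BJ)/def2-SVP in the gas phase.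

Where does the path end? The calculation finds a reaction energy of -81.5 kcal/mol in electronic energy between the minima at the two ends of the path at ωB97M-V/def2-TZVP//B3LYP-D3(BJ)/def2-SVP in the gas phase.

How high is the barrier, then? Across the methods, on the geometries optimised at B3LYP-D3(BJ)/def2-SVP, the saddle point's and those of the minima on both sides, the barrier in electronic energy above the complex of the two partners in the gas phase comes to 13.2 kcal/mol at B3LYP-D3(BJ)/def2-SVP, 13.6 kcal/mol at B3LYP-D3(BJ)/def2-TZVP, 12.6 kcal/mol at PBE0-D3(BJ)/def2-TZVP, 16.0 kcal/mol at ωB97X-D/6-311+G(d,p) and 14.0 kcal/mol at ωB97M-V/def2-TZVP. For the height, the blind forecast of 13.5 kcal/mol for the barrier in electronic energy above the complex of the two partners at ωB97M-V/def2-TZVP//B3LYP-D3(BJ)/def2-SVP in the gas phase came out 0.5 kcal/mol too low, which counts as a hit.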